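When these two molecules close a ring, how far have the two new bonds come at the saddle point, and what does it cost to get there?

To name the players, partner A is `N#CC[N:1]=[N+:5]=[N-:3]`, which bears N1, N3 and N5, and partner B is `[CH2:9]=[CH:4]OC(C)C`, which bears C4 and C9. The whole change reads `N#CC[N:1]=[N+:5]=[N-:3].CC(C)O[CH:4]=[CH2:9]>>CC(C)O[C@@H:4]1[N:3]=[N:5][N:1](CC#N)[CH2:9]1`. In partner A the three nitrogens form a chain with N5 in the middle, and N1 carries the cyanomethyl group. In partner B the isopropoxy group is attached to C4, and C9 is the unsubstituted methylene end.

Which bonds have to change? N1-C9 forms and N3-C4 forms. The drawn product is a ring of five atoms in which C9-C4 drops to a single bond and N1-N5 drops to a single bond.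

How close have the ends come at the saddle point? In the optimised structure, N3-C4 at the transition state, 2.23 Å, is longer than N1-C9, 2.12 Å.

Does this difference in length show up in the bonding itself? To fix the terms, the bond orders are of Wiberg's kind, in the IAO basis and the charges are IAO charges, at B3LYP-D3(BJ)/def2-SVP. By this count, at the transition state, N1-C9 and N3-C4 are about equally far along, and the bond order of N1-C9 at the transition state, 0.34, and that of N3-C4, 0.31, are about the same. The calculation assigns a synchronicity of 0.97 at the transition state.

Where between reactants and product does this point lie? In the computed bond orders, on average the two forming bonds stand at 34% of their change in bond order at the transition state, and this is an early transition state.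

Which partner gives electrons to which? The frontier orbitals speak to this: the gap from the HOMO of partner A to the LUMO of partner B at B3LYP-D3(BJ)/def2-SVP, 8.7 eV, is larger than the gap from the HOMO of partner B to the LUMO of partner A at B3LYP-D3(BJ)/def2-SVP, 4.5 eV.

What does it cost to bend each partner into the shape it has at the saddle point? For the energies, the level is ωB97M-V/def2-TZVP//B3LYP-D3(BJ)/def2-SVP in the gas phase and the energies are given in free energy (harmonic, 1 atm), unless something else is named; a barrier is counted from the complex of the two partners. In the distortion analysis, the 23.4 kcal/mol of electronic energy to distort partner A, the 7.9 kcal/mol of electronic energy to distort partner B and the electronic interaction energy of -16.4 kcal/mol between them add up to the barrier of 14.9 kcal/mol in electronic energy above the separated molecules at B3LYP-D3(BJ)/def2-SVP in the gas phase.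

How high is the climb in free energy? The step has a barrier of 29.0 kcal/mol in free energy (harmonic, 1 atm) above the complex of the two partners at ωB97M-V/def2-TZVP//B3LYP-D3(BJ)/def2-SVP in the gas phase.

Where does the step end? At the ring, the path arrives with a reaction energy in free energy (harmonic, 1 atm) between the minima at the two ends of the path at ωB97M-V/def2-TZVP//B3LYP-D3(BJ)/def2-SVP in the gas phase that comes to -20.4 kcal/mol.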